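The forecaster thought of the five-membered ring at once. I write the step down: `CC(C)[n:2]1[n:9][c:5](-c2ccccc2)[o:8][c:4]1=O>>CC(C)[N-:2][N+:9]#[C:5]c1ccccc1.O=[C:4]=[O:8]`.

As drawn, from left to right, this step is a loss of carbon dioxide from a 1,3,4-oxadiazol-2(3H)-one to a nitrile imine.

I read the drawing atom by atom. The ring holds N2, N9, C5, O8 and C4. The isopropyl group stands on N2. The phenyl group stands on C5. C4 carries the carbonyl oxygen. Two ring bonds break: C5-O8 and N2-C4. To the right of the arrow I see two fragments. One is carbon dioxide, built from C4, O8 and the carbonyl oxygen. The other keeps N2, N9 and C5. It has a formal negative charge on N2 and a formal positive charge on N9. N9 is drawn triple-bonded to C5. That is all the drawing gives me, so I follow the forecaster now.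

The forecaster reasoned that this step would destroy a stable ring and create a charge-separated dipole. It concluded that the step should be strongly endothermic. It reasoned that the saddle point should then sit late on the path. Both ring bonds should be considerably stretched there. The forecaster argued that the phenyl group and the lone pair of N9 would assist the stretching of C5-O8. It thought that N2-C4 would resist, since pulling it apart would localize charge on nitrogen too soon. C5-O8 should be the longer of the two at the saddle point. The forecaster judged that breaking a stable ring into a small stable molecule and a reactive dipole would need considerable heating. It guessed one figure for the barrier and one distance for each bond.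

I turn to the calculation. I start at the saddle point, which has a single imaginary frequency of 202i cm-1. The path runs in one stage.

The carbon-oxygen bond comes next. In the ring I find C5-O8 measuring 1.36 Å at the reactant end of the path. Then comes C5-O8 measuring 2.49 Å at the transition state. The forecast of 2.10 Å for C5-O8 is 0.39 Å shorter than the calculated value.

On the nitrogen side I have N2-C4 measuring 1.37 Å at the reactant end of the path, and next N2-C4 measuring 1.66 Å at the transition state. The forecast of 1.85 Å for N2-C4 is 0.19 Å longer than the calculated value.

I fix my terms. By bond order is meant the Wiberg bond order in the IAO basis, by charge the IAO charge, at B3LYP-D3(BJ)/def2-SVP. Charges come next, with one ring atom at both points. I note O8 with a charge of -0.31 e at the reactant end of the path, and then O8 with a charge of -0.53 e at the transition state.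

I check the motion at the saddle point. C5-O8 makes up 77% of the stretching of the two breaking bonds in the imaginary mode.

How far has each bond come? The bond order of C5-O8 at the transition state, 0.11, is smaller than that of N2-C4, 0.63. C5-O8 has covered 90% of the way to its product bond order at the transition state. N2-C4 has covered 47% of the way to its product bond order. On average the two breaking bonds stand at 68% of their change in bond order. The blind forecast that the transition state would be late holds: this is a late transition state.

Energy is the last question. What follows is electronic energy at M06-2X/def2-TZVP on geometries from B3LYP-D3(BJ)/def2-SVP in the gas phase wherever nothing else is named, with each barrier counted from the minimum at the reactant end of the path. The whole step carries a reaction energy of 47.1 kcal/mol in electronic energy between the minima at the two ends of the path at M06-2X/def2-TZVP//B3LYP-D3(BJ)/def2-SVP in the gas phase.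

How high is the climb to the saddle point? The barrier in electronic energy above the minimum at the reactant end of the path in the gas phase, always with the saddle point and the minima on both sides as optimised at B3LYP-D3(BJ)/def2-SVP, comes to 54.3 kcal/mol at B3LYP-D3(BJ)/def2-SVP, 54.8 kcal/mol at B3LYP/6-31G(d), 54.8 kcal/mol at B3LYP-D3(BJ)/6-31G(d), 51.1 kcal/mol at B3LYP-D3(BJ)/def2-TZVP and 58.5 kcal/mol at M06-2X/def2-TZVP. The blind forecast of 42.0 kcal/mol for the barrier in electronic energy above the minimum at the reactant end of the path at M06-2X/def2-TZVP//B3LYP-D3(BJ)/def2-SVP in the gas phase lies 16.5 kcal/mol under the calculated value.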